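Start with what the drawings of `CC(=O)N(C)[C:3]1=[CH:1][C@H:5](C)[O:7][C:6](=O)[CH2:9]1` and `CC(=O)N(C)[C:3]1=[CH:1][C@@H:5](C)[O:7][C:6](=O)[CH2:9]1` allow. Each is a six-membered lactone, and the two are mirror images. The ring runs from C3 through C1, C5, O7, C6 and C9 and back to C3. C3 carries an amide nitrogen, which bears a methyl group and an acetyl group, and C3 is doubly bonded to C1. C5 bears a methyl group and is bonded to the ring oxygen O7. C6 is the carbonyl carbon, and C9 is the methylene between C6 and C3. The two structures differ in the configuration drawn at C5, but that choice is arbitrary: either enantiomer can take either of the two paths that follow.

What has to be known before anything else is which bonds change. The Z-alkene path is `CC(=O)N(C)[C:3]1=[CH:1][C@H:5](C)[O:7][C:6](=O)[CH2:9]1>>CC(=O)N(C)[C:3](/[CH:1]=[CH:5]\C)=[CH2:9].O=[C:6]=[O:7]`, and the E-alkene path is `CC(=O)N(C)[C:3]1=[CH:1][C@@H:5](C)[O:7][C:6](=O)[CH2:9]1>>CC(=O)N(C)[C:3](/[CH:1]=[CH:5]/C)=[CH2:9].O=[C:6]=[O:7]`. The list of changes is the same for both. C9-C6 breaks and C5-O7 breaks, and C6 leaves with O7 as carbon dioxide. C9-C3 rises to a double bond, C1-C5 rises to a double bond, C6-O7 rises to a double bond, and C3-C1 drops to a single bond. The fork therefore lies in the product alone, `[CH2:9]=[C:3](/[CH:1]=[CH:5]\C)N(C)C(C)=O` on one path and `[CH2:9]=[C:3](/[CH:1]=[CH:5]/C)N(C)C(C)=O` on the other, and the two differ in the arrangement across C1-C5.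

What might the structures alone lead one to expect? The forecaster reasoned that the difference would lie in the transition state. It reasoned that the methyl group on C5 would point outward on the E-alkene path, toward open space. On the Z-alkene path the methyl group was expected to point inward, toward C9 and its hydrogens. The forecaster expected that this inward methyl group would meet those hydrogens in an eclipsing contact as the ring flattened. The forecaster reasoned that the transition state would already look like the flattened diene. The forecaster expected that the E-alkene path would have the lower barrier. It judged that the inward methyl group would set the gap between the paths.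

Now the energies: unless something else is named, an energy here is an electronic energy at ωB97M-V/def2-TZVP on geometries from B3LYP-D3(BJ)/def2-SVP in the gas phase, and a barrier is counted from the reactant at its lowest located minimum. The blind forecast that the E-alkene path would have the lower barrier holds: the barrier in electronic energy above the reactant at its lowest located minimum at ωB97M-V/def2-TZVP//B3LYP-D3(BJ)/def2-SVP in the gas phase on the Z-alkene path, 42.9 kcal/mol, is higher than that on the E-alkene path, 34.4 kcal/mol. On the size of the difference, the blind forecast of 2.5 kcal/mol for the gap by which the E-alkene path would lie below the other, both barriers taken in electronic energy above the reactant at its lowest located minimum at ωB97M-V/def2-TZVP//B3LYP-D3(BJ)/def2-SVP in the gas phase, came out 6.0 kcal/mol too small.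

A sceptic still wants the plain verdict on the two barriers. The E-alkene path is favoured over the Z-alkene path, of the paths computed. Set side by side, the barrier in electronic energy above the reactant at its lowest located minimum at ωB97M-V/def2-TZVP//B3LYP-D3(BJ)/def2-SVP in the gas phase of the E-alkene path lies 8.5 kcal/mol below that of the Z-alkene path.

What has to be known next is where the breaking bonds stand at each saddle point. One optimised saddle point has lengths of 1.68 Å for C9-C6 and 2.29 Å for C5-O7 at the Z-alkene transition state, and the other has lengths of 1.66 Å for C9-C6 and 2.25 Å for C5-O7 at the E-alkene transition state. The next question is how far each bond has changed, and here by bond order is meant the Wiberg bond order in the IAO basis, at B3LYP-D3(BJ)/def2-SVP. C5-O7 is further along than C9-C6 at the Z-alkene transition state, and at the E-alkene transition state, C5-O7 is further along than C9-C6. Where does each saddle point stand between the two ends of its path? The transition state is central in both paths. Can the two structures be told apart by their progress? The two paths are about the same in the C9-C6 distance, the share of its change in bond order that C9-C6 has made and the share of its change in bond order that C5-O7 has made, all at the transition state. For the remaining distance, C5-O7 at the E-alkene transition state, 2.25 Å, is shorter than that bond at the Z-alkene transition state, 2.29 Å.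

What of the two ends of the reaction, once carbon dioxide has separated from the diene? The reaction energy in electronic energy between the separate, relaxed molecules of the two sides at ωB97M-V/def2-TZVP//B3LYP-D3(BJ)/def2-SVP in the gas phase on the E-alkene path, 1.8 kcal/mol, is lower than that on the Z-alkene path, 4.9 kcal/mol.

One check remains for a sceptic: what do the two barriers come to at the level used for the geometries? The barrier in electronic energy above the reactant at its lowest located minimum at B3LYP-D3(BJ)/def2-SVP in the gas phase on the E-alkene path, 28.7 kcal/mol, is lower than that on the Z-alkene path, 36.3 kcal/mol.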